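Notes to self on this cycloaddition, `FC(F)(F)[C:5]([CH:7]=[CH2:9])=[CH2:6].O=C[C:2](Cl)=[CH2:8]>>O=C[C@:2]1(Cl)[CH2:9][CH:7]=[C:5](C(F)(F)F)[CH2:6][CH2:8]1`. Start with what sits where. In the diene `FC(F)(F)[C:5]([CH:7]=[CH2:9])=[CH2:6]` the trifluoromethyl group is on C5, an inner carbon; C6 and C9 are the two unsubstituted methylene ends, and C7 carries only a hydrogen. In the partner `O=C[C:2](Cl)=[CH2:8]` both the chlorine and the aldehyde group sit on C2, while C8 is a plain methylene end. In the product `O=C[C@:2]1(Cl)[CH2:9][CH:7]=[C:5](C(F)(F)F)[CH2:6][CH2:8]1` C2 is a stereocentre with four different neighbours and sits across the six-membered ring from C5.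

Bookkeeping from the drawings: C9-C2 forms and C6-C8 forms. C9-C7, C5-C6 and C2-C8 each drop to a single bond, and C7-C5 rises to a double bond. The doubly substituted C2 joins the diene end C9, and C8 joins C6, the end next to the carbon with the trifluoromethyl group.

At the saddle point the reacting atoms form a ring of six atoms; the approach is endo and the diene is s-cis. The saddle point and the minima on both sides were optimised at B3LYP-D3(BJ)/def2-SVP; all other levels are single points on those structures.

Questions to keep open: how high is the barrier at the level of the geometries, what does each other level give for it, and by how much does each one differ from the first?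

Convention before any energy: unless something else is named, an energy here is an electronic energy at B3LYP-D3(BJ)/def2-SVP in the gas phase, and a barrier is counted from the separated molecules.

For the climb to the saddle point, the barrier in electronic energy above the separated molecules in the gas phase, always with the saddle point and the minima on both sides as optimised at B3LYP-D3(BJ)/def2-SVP, comes to 6.8 kcal/mol at B3LYP-D3(BJ)/def2-SVP, 16.2 kcal/mol at B3LYP/6-31G(d), 10.9 kcal/mol at B3LYP-D3(BJ)/def2-TZVP, 14.3 kcal/mol at M06-2X/def2-TZVP, 13.4 kcal/mol at ωB97X-D/6-311+G(d,p) and 15.2 kcal/mol at ωB97X-D/def2-TZVP.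

Reaction energies next, same order of levels. The optimisation level has a reaction energy in electronic energy between the separate, relaxed molecules of the two sides at B3LYP-D3(BJ)/def2-SVP in the gas phase that comes to -51.4 kcal/mol. Then comes a reaction energy in electronic energy between the separate, relaxed molecules of the two sides at B3LYP/6-31G(d)//B3LYP-D3(BJ)/def2-SVP in the gas phase that comes to -42.2 kcal/mol. With the same name but the other basis set, the calculation finds a reaction energy in electronic energy between the separate, relaxed molecules of the two sides at B3LYP-D3(BJ)/def2-TZVP//B3LYP-D3(BJ)/def2-SVP in the gas phase that comes to -43.6 kcal/mol. After that I have a reaction energy in electronic energy between the separate, relaxed molecules of the two sides at M06-2X/def2-TZVP//B3LYP-D3(BJ)/def2-SVP in the gas phase that comes to -49.5 kcal/mol. The remaining pair are a reaction energy in electronic energy between the separate, relaxed molecules of the two sides at ωB97X-D/6-311+G(d,p)//B3LYP-D3(BJ)/def2-SVP in the gas phase that comes to -53.4 kcal/mol and a reaction energy in electronic energy between the separate, relaxed molecules of the two sides at ωB97X-D/def2-TZVP//B3LYP-D3(BJ)/def2-SVP in the gas phase that comes to -50.6 kcal/mol.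

Now the shifts in the barrier against the level of the geometries. Going from B3LYP-D3(BJ)/def2-SVP to B3LYP/6-31G(d)//B3LYP-D3(BJ)/def2-SVP, in electronic energy in the gas phase, raises the barrier, counted from the separated molecules, by 9.4 kcal/mol. Going from B3LYP-D3(BJ)/def2-SVP to B3LYP-D3(BJ)/def2-TZVP//B3LYP-D3(BJ)/def2-SVP, in electronic energy in the gas phase, raises the barrier, counted from the separated molecules, by 4.1 kcal/mol. Going from B3LYP-D3(BJ)/def2-SVP to M06-2X/def2-TZVP//B3LYP-D3(BJ)/def2-SVP, in electronic energy in the gas phase, raises the barrier, counted from the separated molecules, by 7.5 kcal/mol. Going from B3LYP-D3(BJ)/def2-SVP to ωB97X-D/6-311+G(d,p)//B3LYP-D3(BJ)/def2-SVP, in electronic energy in the gas phase, raises the barrier, counted from the separated molecules, by 6.7 kcal/mol. Going from B3LYP-D3(BJ)/def2-SVP to ωB97X-D/def2-TZVP//B3LYP-D3(BJ)/def2-SVP, in electronic energy in the gas phase, raises the barrier, counted from the separated molecules, by 8.4 kcal/mol.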